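`[Pd+:1](<-[OH:4][B-:3](O)([c:5]1ccc(F)cc1)O)([c:6]1c2c(nc(N)n1)N(Cc1ncc(C)c(OC)c1C)CC(=O)N2C1CCCC1)<-[P:2](C(C)(C)C)(C)C(C)(C)C`

We begin with two aryl groups: a fluorophenyl ring sits on B3 through C5, and a fused aminopyrimidine ring sits on Pd1 through C6. We put the step on the board: `[Pd+:1](<-[OH:4][B-:3](O)([c:5]1ccc(F)cc1)O)([c:6]1c2c(nc(N)n1)N(Cc1ncc(C)c(OC)c1C)CC(=O)N2C1CCCC1)<-[P:2](C(C)(C)C)(C)C(C)(C)C>>[Pd:1](<-[OH:4][B:3](O)O)([c:6]1c2N(C(=O)CN(Cc3c(C)c(OC)c(cn3)C)c2nc(N)n1)C1CCCC1)(<-[P:2](C(C)(C)C)(C)C(C)(C)C)[c:5]1ccc(cc1)F`. The step is the transmetalation of an aryl boronate to palladium. We see three hydroxyl groups on B3, and the one carrying O4 donates to Pd1. The phosphine is di-tert-butylmethylphosphine, bound through P2. At the start C5 is bound to B3 and already reaches the fourth site on Pd1. Pd1-C5 forms and C5-B3 breaks. Behind the energies and geometries stands a neural network potential named OrbMol v2.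

The forecaster saw a cationic palladium center holding a borate through O4, with C5 already leaning on the metal, and judged the four-membered ring of Pd1, O4, B3 and C5 tight and strained. The forecaster reasoned that an electron-rich fluoroaryl group on anionic boron was a good nucleophile facing an electrophilic metal, while the bulky phosphine kept the center open. Little reorganization seemed necessary: C5 would slide from boron to palladium, B3 would relax, and O4 would stay attached as a dative boric acid ligand. The forecaster placed the cost mainly in stretching C5-B3 before the new metal-carbon bond paid it back, and therefore pictured a modest barrier. Neutralizing charge in the gas phase looked strongly downhill, though the crowded diaryl arrangement and the weak boric acid hold were thought to return some of that gain. A downhill step suggested an early to central saddle, with the forming bond to Pd1 already short and C5-B3 well stretched.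

The potential was trained to match ωB97M-V with def2-TZVPD. We read the energies first. Values are gas-phase electronic energy, counted from the starting minimum, except where stated. The step climbs over a barrier of 3.7 kcal/mol in electronic energy. The path started from a single starting conformer. For the barrier in electronic energy the guess was 10.0 kcal/mol, 6.3 kcal/mol too high. We write down 3.2 kcal/mol as the free energy of activation at 298 K (Grimme's treatment of low modes). The second minimum sits 12.8 kcal/mol below the first in electronic energy. The forecast of -21.0 kcal/mol for the end minus the start in electronic energy proved 8.2 kcal/mol too low. In free energy at 298 K the end lies at -13.5 kcal/mol against the start. We also note a barrier of 16.5 kcal/mol in electronic energy for the way back.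

Now we turn to the geometry. Pd1-C5 measures 2.17 Å at the top of the barrier, against 2.37 Å in the starting form and 2.05 Å in the final form. For the forming bond at the transition state the guess stood at 2.20 Å, 0.03 Å too long. C5-B3 moves from 1.66 Å in the starting form to 1.97 Å at the top of the barrier. The forecast of 1.90 Å for the breaking bond at the saddle point lay 0.07 Å too short. At the top of the barrier the four atoms on Pd1 pair off, C5 across from P2 and O4 across from C6. The angle P2-Pd1-C5 is 174° at the top of the barrier and 174° in the final form. In the starting form the angle C6-Pd1-C5 is 106°, at the top of the barrier 93°, in the final form 87°. B3-O4 stands at 1.49 Å at the top of the barrier, against 1.58 Å in the starting form and 1.40 Å in the final form. In the starting form Pd1-O4 is 2.13 Å, at the top of the barrier 2.17 Å. Pd1-P2 is 2.30 Å in the starting form, 2.33 Å at the top of the barrier and 2.42 Å in the final form. Only this step of the coupling was computed, starting from the bound boronate.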